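The question is which bonds change in `O=[S@@:2](c1ccccc1Cl)[O:9][CH2:6][CH:1]=[CH2:4]>>O=[S@:2](c1ccccc1Cl)([CH2:4][CH:1]=[CH2:6])=[O:9]`, and what barrier the calculation gives for this step. The bond C4-S2 has to be made and the bond C6-O9 has to be broken. As drawn, from left to right, this step is a [2,3] rearrangement of an allyl sulfinate to an allyl sulfone. In the sulfinate, the sulfur S2 has three partners: a doubly bonded oxygen, a benzene ring and the singly bonded O9. The benzene ring bears chlorine on the carbon next to the one bonded to S2. O9 links S2 to the allyl chain, in which the methylene C6 is joined to the methine C1, and C1 is doubly bonded to the terminal methylene C4. In the sulfone, S2 has four partners: two doubly bonded oxygens, one of them O9, the chlorinated benzene ring and C4. C4 is now the methylene of the chain, bonded to sulfur, and C6 is the terminal methylene. O9-S2 rises to a double bond, C4-C1 drops to a single bond and C1-C6 rises to a double bond. At the saddle point the reacting atoms S2, O9, C6, C1 and C4 form a ring of five atoms. The structures are the gas-phase ones throughout, and a solvent model is laid on them in single-point calculations; all barriers rest on electronic energies from B3LYP-D3(BJ)/def2-SVP; barriers are heights above the reactant at its lowest located minimum. In a conductor-like polarizable continuum model of acetonitrile this step's barrier is 32.0 kcal/mol; in the SMD (solvation model based on density) continuum model of acetonitrile it is 32.5 kcal/mol, and the shift is +0.5 kcal/mol. Among the steps counted for the class, 96 in all, the median of the shifts is +0.5 kcal/mol, and +0.3 kcal/mol to +0.9 kcal/mol is the span of eight in ten; this step, itself counted, lies within that span. As for a further step of this class, the barrier in the SMD model of acetonitrile is estimated as the one in the conductor-like model of acetonitrile plus 0.5 kcal/mol, the margin being 0.4 kcal/mol, the span's greatest distance from the median; such a margin leaves each model's own error aside; at 0.4 kcal/mol the margin is over half of the median's 0.5 kcal/mol: the rule says which way the barrier shifts rather than how far. Put to this step, the rule gives 32.0 kcal/mol plus 0.5 kcal/mol, or 32.5 kcal/mol: to the tenth the barrier computed in the SMD model of acetonitrile; without the 0.5 kcal/mol of the rule the gap is 0.5 kcal/mol.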